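`CO[C:11]1=[C:3](C)[C@@H:4]2[CH:9]=[CH:1][C@@:7]1(C)[O:2][C:6]2=O>>CO[c:11]1[c:7](C)[cH:1][cH:9][cH:4][c:3]1C.O=[C:6]=[O:2]` and `CO[C:11]1=[C:3](C)[C@H:4]2[C:6](=O)[O:2][C@:7]1(C(F)(F)F)[CH:1]=[CH:9]2>>O=[C:6]=[O:2].CO[c:11]1[c:7](C(F)(F)F)[cH:1][cH:9][cH:4][c:3]1C`

The two reactions shown share their class: either one, taken from left to right as drawn, is a retro-Diels-Alder loss of carbon dioxide from the bicyclic adduct of a 2-pyrone and an alkyne.

The methyl member and the trifluoromethyl member share one bicyclic lactone skeleton, a carbocycle of six ring atoms spanned by a lactone bridge. That single molecule stands on the left-hand side of each reaction: C4 and C7 are the bridgeheads, C4 carries a hydrogen and the carbonyl carbon C6, C7 carries the ring oxygen O2, and O2 is bonded to C6. A double bond joins C9 and C1, another joins C3 and C11, with a methyl group on C3 and a methoxy group on C11. Two molecules stand on the right-hand side of each reaction: carbon dioxide, made up of C6, O2 and the carbonyl oxygen, and a benzene ring of the carbons C11, C3, C4, C9, C1 and C7. For both members, two bonds break: C4-C6 and C7-O2. O2-C6 rises to a double bond. C4-C9, C4-C3, C1-C7 and C7-C11 gain double-bond character, and C9-C1 and C3-C11, drawn double on the left-hand side, are ring bonds of the benzene ring on the right-hand side. The one group that is changed sits on C7: a methyl group in the methyl member, a trifluoromethyl group in the trifluoromethyl member. On the left-hand side it stands on an atom that loses its bond to O2; on the right-hand side it stands on that same carbon, a ring carbon between C1 and C11.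

The same structures, optimised at B3LYP-D3(BJ)/def2-SVP, are used for both kinds of energy, and the harmonic frequencies come from that level; a reaction energy is, for both members, the difference between the separate, relaxed molecules of the two sides, left-hand side subtracted from right-hand side; reaction energies are ranked with their signs, the more negative being the lower, and not ranked at 1.0 kcal/mol or less apart; what is compared throughout is the reaction energy at B3LYP-D3(BJ)/def2-SVP in the gas phase; in the free energies the temperature is 298.15 K and each molecule is an ideal gas at 1 atm; where one molecule becomes two, vibration is traded for the free motion of a further molecule, and the entropy so gained puts the reaction energy in free energy below the electronic one. In electronic energy, -45.4 kcal/mol is computed as the reaction energy of the methyl member, -49.5 kcal/mol as that of the trifluoromethyl member; the two differ by 4.1 kcal/mol, with the trifluoromethyl member the lower. The methyl member's reaction energy in free energy amounts to -60.3 kcal/mol, the trifluoromethyl member's to -62.8 kcal/mol; the trifluoromethyl member's reaction energy is the lower of the two, by 2.5 kcal/mol. Run the trifluoromethyl member's reaction forwards and the methyl member's backwards, on paper: the energy of that exchange is the trifluoromethyl member's reaction energy less the methyl member's. As the kind of energy changes, the methyl member's reaction energy shifts by -14.9 kcal/mol, the trifluoromethyl member's by -13.3 kcal/mol; that takes the difference from -4.1 kcal/mol to -2.5 kcal/mol: a change of 1.6 kcal/mol. For 326 pairs from 245 reactions of the class, signs aside, the median is 13.4 kcal/mol for a reaction energy's shift and 0.4 kcal/mol for a difference's change, and 0.8 kcal/mol bounds the change in eight pairs out of ten; ranking is possible in electronic energy for 247 pairs: in free energy the ranking comes out the same in 213, opposite in none, too close to call in 34; this pair was itself counted. Looking ahead to the next pair of this class, no correction is applied: the difference in electronic energy is taken over in free energy, and eight times out of ten that misses by 0.8 kcal/mol or less; the ranking is kept in 213 of 247 ranked pairs; one reaction energy alone shifts by 13.4 kcal/mol in the median, at least double the 0.4 kcal/mol of a difference; the accuracy of the harmonic treatment is not what these counts test. This pair: a change of 1.6 kcal/mol in the difference, outside the 0.8 kcal/mol that covers eight pairs in ten; the ranking is the same both times: the trifluoromethyl member lies lower in electronic energy and in free energy.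

How often such an estimate holds was counted on some computed cases of the class; for further cases it may hold less often.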